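`CCC(=O)c1cccc[c:3]1[N+:7]#[C-:4]`

Notes to self, for when I come back to this step. C3-C4 has to be made and C3-N7 has to be broken: one bond forms and one breaks, in `CCC(=O)c1cccc[c:3]1[N+:7]#[C-:4]>>CCC(=O)c1cccc[c:3]1[C:4]#[N:7]`. As drawn, from left to right, this step is a rearrangement of an isocyanide to a nitrile.

Reading the drawing slowly. On the left sits a benzene ring of six carbons with two groups on neighbouring ring atoms. One group is a ketone whose carbonyl carbon also holds an ethyl group. The other is the isocyano group: ring carbon C3 holds N7, and N7 is triple-bonded to the terminal carbon C4. N7 is drawn with a formal plus charge and C4 with a formal minus charge. On the right, C3 holds C4 and N7 is the terminal atom. The triple bond stands between the same two atoms as on the left, and the formal charges are gone. So C3 has to exchange its partner, N7 for C4, and C4 and N7 stay bonded to each other. The ring, the carbonyl and the ethyl group are drawn the same on both sides, and none of their bonds is on the list of bonds that change.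

What I want to pin down from the path: does it run in one go, or does it stop somewhere in between? How high is the saddle point, and where does it sit in the stretch in which the bonds change? Do C3-C4 and C3-N7 change together or one after the other? And how far down does the product end lie?

The conventions for everything below come next. The level is B3LYP-D3(BJ)/def2-SVP in the gas phase and the energies are given in electronic energy, unless something else is named; a barrier is counted from the minimum at the reactant end of the path. Bond orders are Wiberg bond orders in the IAO basis and charges are IAO charges.

Taking the shape of the whole thing, the path runs in one stage.

C3 is the atom that touches both changing bonds. The thing to look at along the way is its pair of distances, one to C4 and one to N7, with the bond order beside each. In the calculation, 49% into the stretch of the path in which the bonds change, the electronic energy at B3LYP-D3(BJ)/def2-SVP in the gas phase stands at 40.0 kcal/mol above the minimum at the reactant end of the path; C3-C4 is 1.75 Å long (bond order 0.49), C3-N7 is 1.62 Å long (0.65).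

Where is the top of the path, then? The transition state lies at 62% of the stretch of the path in which the bonds change, and judged by how far the bond changes have come, the transition state is central. For the saddle point the calculation finds a barrier of 41.9 kcal/mol in electronic energy above the minimum at the reactant end of the path at B3LYP-D3(BJ)/def2-SVP in the gas phase, and beside it a barrier of 37.0 kcal/mol in electronic energy above the minimum at the reactant end of the path at ωB97M-V/def2-TZVP//B3LYP-D3(BJ)/def2-SVP in the gas phase.

Now the timing of the two bonds, each tracked on its own. C3-C4 is half changed at 54% of the stretch of the path in which the bonds change, and C3-N7 is half changed at 57% of that stretch.

Beyond the top, the same pair of distances from C3 is what to read again. Then 75% into the stretch of the path in which the bonds change, the electronic energy at B3LYP-D3(BJ)/def2-SVP in the gas phase stands at 39.1 kcal/mol above the minimum at the reactant end of the path; C3-C4 is 1.58 Å long (bond order 0.83), C3-N7 is 1.95 Å long (0.26). At 75% of that stretch the path is not yet at its end: the energy there lies 58.4 kcal/mol above the minimum at the product end of the path. The whole step has a reaction energy in electronic energy between the minima at the two ends of the path at B3LYP-D3(BJ)/def2-SVP in the gas phase that comes to -19.3 kcal/mol.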